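At the reactant end of the path, before any bond has started to change, both partners are still intact. The reaction as drawn is `F[C:6]F.FC(F)(F)[C:7]#[C:3]c1ccccc1>>FC(F)(F)[C:7]1=[C:3](c2ccccc2)[C:6]1(F)F`. As drawn, from left to right, this step is an addition of a singlet carbene to an alkyne (a cyclopropene forms).

Take the small partner, `F[C:6]F`, on its own. It is a single carbon, C6, with two fluorines on it and nothing else: two bonds, no hydrogen, no formal charge. Those two fluorines are all that it brings to the reacting carbon.

The other partner, `FC(F)(F)[C:7]#[C:3]c1ccccc1`, is an alkyne with a different group at each end. C7 and C3 are the two carbons of the triple bond, and neither of them bears a hydrogen. C7 carries a trifluoromethyl group, so the carbon next to C7 holds three fluorines. C3 carries a phenyl ring, so the carbon next to C3 is a member of that ring. Each of the two alkyne carbons has two neighbours at this end of the path.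

Now the bookkeeping, reading the drawing from left to right. C6-C7 forms, and C6-C3 forms, in the same step. C7-C3 drops from a triple to a double bond. Nothing breaks: no atom leaves and no group moves. The two new bonds are drawn alike, but they end at different carbons: C6-C7 at the carbon with the trifluoromethyl group, C6-C3 at the carbon with the phenyl ring.

The product is `FC(F)(F)[C:7]1=[C:3](c2ccccc2)[C:6]1(F)F`. Every atom of both partners is in it, five fluorines among them. Its new ring has three members: one carbon with four single bonds and two carbons joined by a double bond. C6 is that saturated corner, with its two fluorines still on it and one bond each to C7 and C3. C7 still carries the trifluoromethyl group and C3 still carries the phenyl ring, and each of these two carbons now has three neighbours. The two groups stand on the two ends of the ring double bond.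

Counted from the complex of the two partners, the energies are electronic, at B3LYP-D3(BJ)/def2-SVP in the gas phase; how far a bond has come is measured by the share made of its change in Wiberg bond order from end to end of the path. The step has a barrier of 3.9 kcal/mol and a reaction energy of -54.4 kcal/mol. The saddle point has C6-C7 at 2.14 Å (bond order 0.28) and C6-C3 at 2.69 Å (bond order 0.19). On the mean the two forming bonds have come 22% of their way at the saddle point; the 141 steps of its class computed alike show a median of 26%, eight of ten between 19% and 36%: this step lies inside that span. These steps split at their median reaction energy, -64.2 kcal/mol: the more downhill half has its saddle points at a median of 25%, the other half at 31%: in this class the bonds have come less far at the saddle points of the more downhill steps; this step is of the less downhill half. Three classes, computed alike and ordered by their median reaction energies, each with that median and, behind it, the median of how far the bonds have come at its saddle points: this step's class, 141 steps: -64.2 kcal/mol, 26%; a Chapman rearrangement, 132 steps: -18.7 kcal/mol, 46%; a 1,3-borotropic shift of an allylboron compound, 142 steps: +4.5 kcal/mol, 54%. Within 10 points of the median of this step's class: there lie eight of ten or more of its steps, and so much a next step of the class has to allow for; less far the more downhill that next step is.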